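In the drawn reaction, `C[N@H+:4](C1CCC1)[BH3-:3].[CH2:9]=[O:5]>>C[N:4](C1CCC1)[BH2:3].[CH3:9][OH:5]`, boron B3 of the amine-borane carries the hydrogen H3, and nitrogen N4 carries the hydrogen H4, a methyl group and a cyclobutyl ring. The partner is `[CH2:9]=[O:5]`, with C9 doubly bonded to O5. The products as drawn are `[BH2:3][N:4](C)C1CCC1` and `[CH3:9][OH:5]`: H3-C9 and H4-O5 form, while B3-H3 and H4-N4 break. In the second reaction the partner is `C[CH:9]=[O:5]`, and the alcohol formed is `C[CH2:9][OH:5]`. The group that varies stands directly on C9, an atom that gains a bond: hydrogen in the hydrogen member, methyl in the methyl member. O5, the neighbour of C9, gains a bond as well.

The forecaster reasoned that the whole difference would come from how C9 accepts the hydride. The forecaster argued that a methyl group would push density toward C9 and make it a poorer acceptor. It expected the same group to stabilize the carbon-oxygen double bond, leaving less driving force early on the path. The forecaster thought that the methyl group would also impede the approach of H3 and that this part would weigh less than the electronic one. The forecaster expected the hydrogen member to have the lower barrier, and it guessed the size of the gap between the two.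

Unless something else is named, barriers are counted from the separated molecules and given in electronic energy, in the gas phase, at ωB97M-V/def2-TZVP//B3LYP-D3(BJ)/def2-SVP. The blind forecast that the hydrogen member would have the lower barrier holds: the barrier in electronic energy above the separated molecules at ωB97M-V/def2-TZVP//B3LYP-D3(BJ)/def2-SVP in the gas phase for the hydrogen member, 3.2 kcal/mol, is lower than that for the methyl member, 6.7 kcal/mol. On the size of the gap, the blind forecast of 3.0 kcal/mol for the gap by which the hydrogen member would lie below the other, both barriers taken in electronic energy above the separated molecules at ωB97M-V/def2-TZVP//B3LYP-D3(BJ)/def2-SVP in the gas phase, came out 0.5 kcal/mol too small, which counts as a hit. In the calculation, with the methyl group on C9, the barrier in electronic energy above the separated molecules at ωB97M-V/def2-TZVP//B3LYP-D3(BJ)/def2-SVP in the gas phase of the methyl member lies 3.5 kcal/mol above that of the hydrogen member.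

What do the two transition states look like? Bond orders are Wiberg bond orders in the IAO basis, at B3LYP-D3(BJ)/def2-SVP. The change stands on C9. The next bond to ask about is H3-C9, and with it the other three. The optimised structure of the first member shows 1.39 Å for H4-O5 and 1.37 Å for H3-C9 and 1.13 Å for H4-N4 and 1.39 Å for B3-H3 at the transition state of the hydrogen member. The methyl member then shows 1.35 Å for H4-O5 and 1.35 Å for H3-C9 and 1.15 Å for H4-N4 and 1.39 Å for B3-H3 at the transition state of the methyl member. The two members are about the same in the H3-C9 distance, the H4-N4 distance, the B3-H3 distance, the mean share of their change in bond order that the four forming and breaking bonds have made and the synchronicity, all at the transition state. The remaining bond is the one forming at O5, the atom bonded to C9: H4-O5 at the transition state of the hydrogen member, 1.39 Å, is longer than that bond at the transition state of the methyl member, 1.35 Å.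

Each member also has its own internal sequence of bonds. In the first, B3-H3 and H3-C9 are about equally far along at the transition state of the hydrogen member, and H3-C9 is further along than H4-O5 at the transition state of the hydrogen member. On the proton side of that structure, at the transition state of the hydrogen member, H4-O5 and H4-N4 are about equally far along. Turning to the second, at the transition state of the methyl member, B3-H3 and H3-C9 are about equally far along, and at the transition state of the methyl member, H4-O5 is less advanced than H3-C9. On its proton side, H4-O5 and H4-N4 are about equally far along at the transition state of the methyl member.

The step ends at the amino borane and the alcohol: the reaction energy in electronic energy between the separate, relaxed molecules of the two sides at ωB97M-V/def2-TZVP//B3LYP-D3(BJ)/def2-SVP in the gas phase for the hydrogen member, -23.6 kcal/mol, is lower than that for the methyl member, -17.8 kcal/mol. Read at the level of the geometries, the barrier in electronic energy above the separated molecules at B3LYP-D3(BJ)/def2-SVP in the gas phase for the hydrogen member, -4.0 kcal/mol, is lower than that for the methyl member, -0.3 kcal/mol.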